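Question: how does the amine `C[NH:6]C(O)CO` add across dinitrogen `[N:4]#[N:5]` to give `[H]/N=N\N(C)C(O)CO`, where on the path does the transition state lie, and how high is the barrier?

Start from the structures as drawn. N6 is the nitrogen of a secondary amine. It carries a methyl group, the hydrogen H6, and a carbon that bears a hydroxyl group and a hydroxymethyl group. The other partner is nothing but N4 and N5, joined by a triple bond. With labels the step is `C[NH:6]C(O)CO.[N:4]#[N:5]>>C[N:6](C(O)CO)/[N:4]=[N:5]\[H]`. In the product N6 is bonded to N4, and the former H6 sits on N5. Two bonds form, N6-N4 and N5-H6. One bond, N6-H6, breaks. The bond N4-N5 drops to a double bond. The reacting atoms N6, N4, N5 and H6 close a ring of four atoms at the transition state.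

What would one expect from the structures alone? The forecaster reasoned that a hydrogen bridging across so tight a ring should be costly. It reasoned further that the triple bond of dinitrogen is very strong, so that the amine would gain nothing worth counting from its substituents. On both counts a very high barrier was expected. The forecaster judged the product to be much less stable than the two partners, and it inferred that the transition state would lie toward the product side. The forecaster argued that N5 is the remote atom of dinitrogen, so that N6-H6 would have to stretch before H6 could reach N5. The loss of N6-H6 was therefore expected to come before the making of N5-H6. The forecaster pictured a single transition state with no intermediate feature, so that the path would run in one stage.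

Now follow the path. Two conventions are needed. For the energies, energies are given in electronic energy at B3LYP-D3(BJ)/def2-SVP in the gas phase, unless something else is named, and a barrier is counted from the complex of the two partners. For the bonds, by bond order is meant the Wiberg bond order in the IAO basis.

The place to look is the top of the path, where H6 stands between N6 and N5 while N4 faces N6. There, 17% into the stretch of the path in which the bonds change, the electronic energy at B3LYP-D3(BJ)/def2-SVP in the gas phase stands at 88.5 kcal/mol above the complex of the two partners; N5-H6 is 1.18 Å long (bond order 0.58), N6-N4 is 1.97 Å long (0.59), N6-H6 is 1.59 Å long (0.32). This point is the saddle point itself: the transition state lies at 17% of the stretch of the path in which the bonds change. The climb comes out as a barrier in electronic energy above the complex of the two partners at B3LYP-D3(BJ)/def2-SVP in the gas phase that comes to 88.5 kcal/mol. A single-point energy on the same geometry yields a barrier in electronic energy above the complex of the two partners at ωB97M-V/def2-TZVP//B3LYP-D3(BJ)/def2-SVP in the gas phase that comes to 99.3 kcal/mol. On the height: the blind forecast of 70.0 kcal/mol for the barrier in electronic energy above the complex of the two partners at B3LYP-D3(BJ)/def2-SVP in the gas phase was 18.5 kcal/mol too low.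

Where along the bond changes does this saddle point stand? The blind forecast that the transition state would be late does not hold: judged by how far the bond changes have come, the transition state is central.

Which of the two bonds to H6 moves ahead of the other? At the top, at the transition state, N6-H6 and N5-H6 are about equally far along. As for the sequence over the whole path, the blind forecast that N6-H6 would change before N5-H6 along the path does not hold: along the path N6-H6 and N5-H6 change together.

What remains is the long stretch beyond the top. The thing to watch there is the distance between N6 and N4, alongside the energy. Deep in that stretch, 76% into the stretch of the path in which the bonds change, the electronic energy at B3LYP-D3(BJ)/def2-SVP in the gas phase stands at 61.5 kcal/mol above the complex of the two partners; N5-H6 is 1.05 Å long (bond order 0.87), N6-N4 is 1.46 Å long (0.95), N6-H6 is 2.19 Å long (0.04). Concerning the shape of the path as a whole, the blind forecast that the path would run in one stage does not hold: the path runs in two stages through a single transition state, with no minimum between them.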